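Exam question: for the step `[CH:9]#[N+:6][O-:5].Cc1cccc([C:2](C)=[O:3])c1>>Cc1cccc([C@@:2]2(C)[O:5][N:6]=[CH:9][O:3]2)c1`, what happens to the reacting atoms along the path, where does the transition state lie, and how high is the barrier?

Answer. On the right-hand partner of the left side, C2 is the carbonyl carbon. It carries a methyl group and an aryl ring, a six-membered ring with a second methyl group in the meta position, and it is doubly bonded to O3. On the other partner, C9 carries one hydrogen and is triply bonded to N6. N6 bears a formal positive charge, and O5, joined to N6, bears a formal negative charge. The aryl ring and both methyl groups stay outside the bonds that change.

Two bonds form, C9-O3 and O5-C2, so both ends of the three-atom chain C9, N6, O5 become joined to the two atoms of the carbonyl group. The product as drawn holds a five-membered ring. Going round it, the atoms are C2, O5, N6, C9 and O3, and every atom of both partners is kept. In the drawing, C9-N6 goes from a triple to a double bond, O3-C2 drops to a single bond, and the formal charges on N6 and O5 are gone. C2 now has four different neighbours, and C9 keeps its hydrogen.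

As drawn, from left to right, this step is a 1,3-dipolar cycloaddition of a nitrile oxide to a carbonyl group.

Unless something else is named, an energy here is an electronic energy at B3LYP-D3(BJ)/def2-SVP in the gas phase and a barrier is counted from the complex of the two partners. Bond orders are Wiberg bond orders in the IAO basis and charges are IAO charges.

The path is followed from the reactant end, and the atoms to watch are C9 with O3 and O5 with C2: the point at 4% of the stretch of the path in which the bonds change has an electronic energy at B3LYP-D3(BJ)/def2-SVP in the gas phase of 11.2 kcal/mol above the complex of the two partners, with 2.30 Å for C9-O3 (bond order 0.06), 2.52 Å for O5-C2 (0.06).

Where does the transition state lie? The transition state is reached at 35% of the stretch of the path in which the bonds change.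

How far have the bond changes come at that point? Judged by how far the bond changes have come at the transition state, 30% on average (under 40% early, over 60% late), the transition state is early; the per cent of the stretch says where it lies on the way, which is another measure.

How high is the barrier? The calculation gives a barrier of 20.7 kcal/mol in electronic energy above the complex of the two partners at B3LYP-D3(BJ)/def2-SVP in the gas phase. Beside it stands a barrier of 22.1 kcal/mol in electronic energy above the complex of the two partners at ωB97M-V/def2-TZVP//B3LYP-D3(BJ)/def2-SVP in the gas phase. In this calculation, the path runs in one stage.

Then look again at C9-O3 and O5-C2, the two new bonds: the point at 98% of the stretch of the path in which the bonds change has an electronic energy at B3LYP-D3(BJ)/def2-SVP in the gas phase of 16.8 kcal/mol below the complex of the two partners, with 1.36 Å for C9-O3 (bond order 1.04), 1.54 Å for O5-C2 (0.85).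

From the point at 98% of that stretch the energy has 4.5 kcal/mol yet to fall to the minimum at the product end of the path. The step as a whole has a reaction energy of -21.3 kcal/mol in electronic energy between the minima at the two ends of the path at B3LYP-D3(BJ)/def2-SVP in the gas phase. On the same geometries the more reliable ωB97M-V/def2-TZVP gives this step a reaction energy of -30.7 kcal/mol.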